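The ring in which the bonds change has five atoms, three from one molecule and two from the other, and the reaction as drawn is `[CH2:6]=[S+:5][O-:3].C[C:4]#[C:9]C=O>>C[C:4]1=[C:9](C=O)[O:3][S:5][CH2:6]1`. The step drawn here, read from left to right, is a 1,3-dipolar cycloaddition of a sulfine (a thiocarbonyl oxide) to an alkyne. On the left stand two molecules. The sulfine `[CH2:6]=[S+:5][O-:3]` is a short chain of three atoms: C6, a methylene end with two hydrogens, is double-bonded to S5, which carries a formal plus charge, and S5 is single-bonded to O3, which carries a formal minus charge. The alkyne `C[C:4]#[C:9]C=O` has its triple bond between C4 and C9; C4 carries a methyl group and C9 carries an aldehyde group. On the right stands one molecule, `C[C:4]1=[C:9](C=O)[O:3][S:5][CH2:6]1`, a five-membered ring with sulfur and oxygen next to each other. Two bonds are new there: C6-C4 joins the methylene end to the methyl-bearing alkyne carbon, and O3-C9 joins the oxygen to the aldehyde-bearing one. No drawn bond is gone altogether: C6-S5 drops to a single bond, and C4-C9 is now a double bond. The formal charges on S5 and O3 are gone from this side. In this class two molecules become one; both reaction energies are differences between the separate, relaxed molecules of the two sides, product side less reactant side; the geometries, the harmonic frequencies and the energies all come from one level, B3LYP-D3(BJ)/def2-SVP in the gas phase. This step has an electronic reaction energy of -65.9 kcal/mol; with zero-point energy it stands at -61.1 kcal/mol: a correction of +4.8 kcal/mol. Joining two molecules into one turns part of their free motion into vibrations; each vibration holds zero-point energy even at absolute zero, and the product side carries more of that energy. Whatever the class, over 22,029 computed steps in which two molecules become one, the largest with 28 non-hydrogen atoms, the median of the corrections is +4.5 kcal/mol and four in five fall between +3.4 kcal/mol and +5.6 kcal/mol; where no class is known, add 4.5 kcal/mol to the electronic reaction energy and keep a margin of 1.1 kcal/mol. That margin comes from the classes counted, most of them cycloadditions, and holds less often outside them. Counting this class alone, 679 steps give a median correction of +4.3 kcal/mol, four in five between +3.8 kcal/mol and +4.8 kcal/mol; this step lies at the upper end of that range. With the class known, add 4.3 kcal/mol to a further step's electronic reaction energy to get the one with zero-point energy, with a margin of 0.5 kcal/mol, that range's farthest reach from its median; the margins told here describe the correction's spread, not the reaction energy's accuracy. The coarser rule, worked on this step, gives -61.4 kcal/mol where the calculation has -61.1 kcal/mol: 0.3 kcal/mol apart, inside the coarser rule's margin of 1.1 kcal/mol. The class's rule yields -65.9 kcal/mol plus 4.3 kcal/mol, that is -61.6 kcal/mol, and leaves 0.5 kcal/mol to the computed -61.1 kcal/mol: inside the class's margin of 0.5 kcal/mol; the nearer estimate is the coarser one. A basis as small as def2-SVP describes oxidised sulfur poorly. With the geometries unchanged, a better level, ωB97M-V/def2-TZVP, gives this step an electronic reaction energy of -52.2 kcal/mol.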